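Groups on the reacting atoms, straight from the drawing. Whole step as drawn: `C[N:3]([SiH3:9])[C:8](CC#N)=[O:2]>>C/[N:3]=[C:8](\CC#N)[O:2][SiH3:9]`. On the left, N3 has three neighbours: a methyl group, the silyl group built on Si9 with its three hydrogens, and C8. C8 is the carbonyl carbon of an amide. It holds O2 by a double bond and bears a cyanomethyl group, which is a methylene carbon with the cyano group on it. O2 is bound to C8 alone. On the right, the silyl group sits on O2, and N3 is joined to C8 by a double bond and still carries its methyl group. That makes the product a silyl imidate. As drawn, from left to right, this step is a 1,3-shift of a silyl group from nitrogen to oxygen.

Now the account of the bonds. The silyl group is what moves: Si9-O2 forms and Si9-N3 breaks. Si9 swaps N3 for O2 as its heavy neighbour, and the three hydrogens stay on it. The drawing also changes between the two ends of the moving group's route: N3-C8 rises to a double bond, and C8-O2 drops to a single bond.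

Counting neighbours keeps this straight. N3 goes from three neighbours (the methyl carbon, Si9, C8) to two (the methyl carbon, C8). O2 goes from one neighbour (C8) to two (C8, Si9). C8 has three neighbours on both sides of the arrow, and they are the same three atoms: N3, O2 and the methylene carbon. What changes at C8 is which of its bonds to N3 and O2 is the double one. Si9 has four neighbours on both sides.

Bystanders, as drawn: the methyl group stays on N3, the cyanomethyl group stays on C8, and the cyano group is the same in both structures. One neutral molecule goes in and one neutral molecule comes out, with the same atoms on both sides, so reactant and product are isomers.

Two things to check along the path. At the saddle point, where do Si9-O2 and Si9-N3 stand between the two ends? And where does this step stand among the others of its class?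

At B3LYP-D3(BJ)/def2-SVP in the gas phase: electronic energies, counted from the minimum at the reactant end of the path; a bond's progress is the share made of its change in Wiberg bond order between the path's two ends. This step's barrier is 15.8 kcal/mol and its reaction energy +6.3 kcal/mol. The saddle point in numbers: Si9-O2 1.94 Å (bond order 0.45) and Si9-N3 2.04 Å (bond order 0.45). 53%: so far, on the mean, the two forming and breaking bonds have come at the saddle point; over 162 steps of the class, computed alike, the median is 52%, and the middle eight tenths run from 48% to 54%: this step lies at the upper edge of that span, within a point of its end. Of these steps the half with a reaction energy of +4.6 kcal/mol or under has its saddle points at a median of 50%, the other half at 53%: 3 points apart, the less uphill half the less far along, but step by step the tie is weak (a correlation of +0.47 between reaction energy and progress; under +0.50): in this class the two halves do not part clearly; this step is of the more uphill half. Its class beside two others computed alike, in the order of their median reaction energies; each gives that median and the median of how far the bonds have come at the saddle points: 78 steps of the kind a Diels-Alder reaction with an alkyne as the dienophile: -54.9 kcal/mol, 29%; 54 steps of the kind a 1,4-shift of a hydrogen from the syn alkyl group of a carbonyl oxide to its end oxygen: -17.3 kcal/mol, 44%; this step's own class, 162 steps: +4.6 kcal/mol, 52%. In this step's class the bonds have come within 4 points of the class's median in eight of ten or more of the steps: so much to allow for on a next step of the class.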